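`c1ccc([N+:2](=[CH2:5])[O-:4])cc1.FC(F)(F)[C:6]#[CH:3]`

Student: When these two molecules join into a ring, what happens to the bonds along the way, and where does the top of the barrier lie?

Tutor: Start with the bonds. Two bonds form, C5-C6 and O4-C3. Nothing has to be broken outright. C5-N2 drops to a single bond, and C6-C3 goes from a triple bond as drawn to a double bond as drawn. The two reactants are `c1ccc([N+:2](=[CH2:5])[O-:4])cc1` and `FC(F)(F)[C:6]#[CH:3]`. In one of them N2 carries a phenyl ring, a formal positive charge, the methylene end C5 and the negatively charged O4. In the other, C6 bears the trifluoromethyl group and C3 carries a hydrogen. The product is `FC(F)(F)[C:6]1=[CH:3][O:4][N:2](c2ccccc2)[CH2:5]1`. Its new ring runs from C6 to C3, on to O4, N2 and C5, and back to C6, which makes five ring atoms. The reacting atoms form a ring of five atoms at the transition state too.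

That leaves several questions. How high is the barrier? Where on the path does the transition state come? How far has each of the two new bonds come there? Does the path have one stage or two?

We need two conventions. On energies: unless something else is named, an energy here is an electronic energy at B3LYP-D3(BJ)/def2-SVP in the gas phase, and a barrier is counted from the complex of the two partners. On the bonds: the bond orders are of Wiberg's kind, in the IAO basis and the charges are IAO charges.

Now walk along the path from the reactant end. Look at the two gaps that have to close, from C5 to C6 and from O4 to C3, and at the energy beside them: at 25% of the stretch of the path in which the bonds change the electronic energy at B3LYP-D3(BJ)/def2-SVP in the gas phase is 7.5 kcal/mol above the complex of the two partners, with C5-C6 at 2.39 Å (bond order 0.17), O4-C3 at 2.25 Å (0.19).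

Next comes the top itself. As for its place, the transition state comes at 39% of the stretch of the path in which the bonds change. Judged by how far the bond changes have come, the transition state is early. What about the two new bonds there? In the calculation, at the transition state, C5-C6 and O4-C3 are about equally far along. For the height, the path's own level gives a barrier of 8.9 kcal/mol in electronic energy above the complex of the two partners at B3LYP-D3(BJ)/def2-SVP in the gas phase. A second energy on the same geometry yields a barrier of 11.8 kcal/mol in electronic energy above the complex of the two partners at ωB97M-V/def2-TZVP//B3LYP-D3(BJ)/def2-SVP in the gas phase.

You also asked about stages. Here the path runs in one stage.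

Beyond the top, each new bond has a midpoint of its own. For the carbon-carbon bond, C5-C6 is half changed at 52% of the stretch of the path in which the bonds change. For the carbon-oxygen bond, O4-C3 is half changed at 58% of that stretch.

Finally, go to the product side and look at the same two distances, their bond orders and the energy: at 75% of the stretch of the path in which the bonds change the electronic energy at B3LYP-D3(BJ)/def2-SVP in the gas phase is 12.9 kcal/mol below the complex of the two partners, with C5-C6 at 1.75 Å (bond order 0.82), O4-C3 at 1.74 Å (0.78).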